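`[H]/[N:5]=[C:8](\N)[C:4](=O)[CH2:3]O`

The ring of four reacting atoms at the saddle point, C3, C4, N5 and C8, belongs to the step `[H]/[N:5]=[C:8](\N)[C:4](=O)[CH2:3]O>>N[C:8]1([CH2:3]O)[NH:5][C:4]1=O`. The bonds that change in this step: a carbon-carbon bond forms, a carbon-nitrogen bond forms, a carbon-carbon bond breaks and a carbon-nitrogen double bond becomes a single bond; the members of its class, steps that start from one molecule, drawn from a public data set and recomputed here, share this pattern. Of a structure only the changing bonds, and which of them have an atom in common, decide on membership; 10 non-hydrogen atoms is the largest member's size. The reactant is an open chain of three carbons, with C4 in the middle and C3 and C8 at its ends. C8 is the central carbon of an amidine: it bears an amino group and a double bond to N5, and N5 carries one hydrogen. C4 is a ketone carbon, doubly bonded to its oxygen and singly bonded to C3 and C8. C3 is a methylene carbon that bears a hydroxyl group. In the step, C3-C4 breaks and C3-C8 forms. C4-N5 forms, and C8-N5 drops to a single bond. The product is a three-membered lactam ring of C4, C8 and N5. C8 now has four non-hydrogen neighbours: N5, C4, the amino nitrogen and C3, the carbon of a hydroxymethyl group. C4 is the carbonyl carbon of the lactam, and N5 bears its hydrogen and single bonds to both ring carbons. Measured from the minimum at the reactant end of the path, the two barriers share one level, B3LYP-D3(BJ)/def2-SVP in the gas phase, which also gave geometries and harmonic frequencies; in this class one molecule passes through the saddle point. No vibration is ever at rest; what all of them keep at absolute zero is the zero-point energy, and its change enters the barrier. A correction of -2.2 kcal/mol leads from this step's barrier of 90.4 kcal/mol in electronic energy to 88.2 kcal/mol with zero-point energy. 99 steps of the class are counted: their median correction is -2.4 kcal/mol, and four of five run from -3.3 kcal/mol to -1.5 kcal/mol; this step's correction lies inside that range. With 2.4 kcal/mol taken off, the electronic barrier met the barrier with zero-point energy within 0.9 kcal/mol in at least four of five counted steps; the same serves for a further step of the class. Applied here the rule yields 88.0 kcal/mol, the calculation 88.2 kcal/mol; that leaves 0.2 kcal/mol, which is inside the margin.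

How often such an estimate holds was counted on some computed cases of the class; for further cases it may hold less often.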